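Here is the problem we put on the board: `C=[C:8](N)[C:9](=O)/[C:6](O)=[C:2](\C)O>>C=[C:8](N)[C:2](C)(O)[C:6](O)=[C:9]=O`. How high is the barrier of this step, and what is its reaction energy? Barriers are counted from the reactant as the data set optimised it on its own; unless something else is named they are given in electronic energy, in the gas phase, at B3LYP-D3/TZVP. The energies are the RGD1 data set's own, at B3LYP-D3/TZVP; the set assigned the saddle point to this reaction with a trained classifier and reports no path followed from it at a DFT level; bond orders and charges are ours, at B3LYP-D3(BJ)/def2-SVP on the data set's geometries.

We begin by reading the two structures side by side. In the reactant, C8 carries a methylene group and an amino group, and it is bonded to the carbonyl carbon C9. C9 is bonded to C6, which bears a hydroxyl group, and C6 is drawn with a double bond to C2, which bears a methyl group and another hydroxyl group. In the product, C8 keeps its methylene and amino groups but now sits on C2. So C2-C8 forms and C9-C8 breaks. C6-C2 drops to a single bond, and C6-C9 rises to a double bond, which leaves C9 with two double bonds, one to C6 and one to its oxygen. The whole aminovinyl group has changed its place of attachment across the three-carbon chain of C9, C6 and C2.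

What kind of saddle point does that ask for? The reacting atoms are C8, C9, C6 and C2, and with C8 held between C9 and C2 they form a ring of four atoms.

How is C8 held between its two partners at that point? The calculation gives C2-C8 at 1.97 Å and C9-C8 at 1.81 Å at the transition state.

How much bonding does each of these contacts carry? A word on terms: by bond order is meant the Wiberg bond order in the IAO basis, by charge the IAO charge, at B3LYP-D3(BJ)/def2-SVP on the data set's geometries. The calculation gives a bond order of 0.46 for C2-C8 at the transition state and a bond order of 0.54 for C9-C8. On how far each has come: C2-C8 stands at 47% of its change in bond order, and C9-C8 stands at 45% of its change in bond order. On where the saddle point stands between the two sides: this is a central transition state.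

What of the two bonds in the chain that only change their order? For these we find a bond order of 1.42 for C6-C9 at the transition state and a bond order of 1.08 for C6-C2.

Now the energies. How high is the climb for a carbon group held between two carbons in a four-membered ring? The calculation gives a barrier of 63.4 kcal/mol in electronic energy at B3LYP-D3/TZVP in the gas phase (above the reactant as the data set optimised it on its own).

Where does the product stand? We get a reaction energy of 19.1 kcal/mol in electronic energy at B3LYP-D3/TZVP in the gas phase (between the molecules of the two sides, each as the data set optimised it on its own).

And for the way back? The calculation gives a reverse barrier of 44.3 kcal/mol in electronic energy at B3LYP-D3/TZVP in the gas phase (above the product as the data set optimised it on its own).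

The answer: a barrier of 63.4 kcal/mol in electronic energy at B3LYP-D3/TZVP in the gas phase (above the reactant as the data set optimised it on its own); a reaction energy of 19.1 kcal/mol in electronic energy at B3LYP-D3/TZVP in the gas phase (between the molecules of the two sides, each as the data set optimised it on its own).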